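What happens when these two molecules meet, and how high is the barrier on the way?

Let us go slowly and start with the drawing: `O=c1o[cH:3][cH:8][cH:5][cH:4]1.NC(=O)[CH:1]=[CH2:9]>>NC(=O)[C@@H:1]1[C@H:4]2C(=O)O[C@H:3]([CH:8]=[CH:5]2)[CH2:9]1`. Look at what sits on the atoms that will react. In `O=c1[cH:4][cH:5][cH:8][cH:3]o1`, C3 is bonded to the ring oxygen and C4 stands next to the ring's carbonyl carbon. C8 and C5 lie between them and carry hydrogen. In `[CH2:9]=[CH:1]C(N)=O`, C1 carries the amide group and C9 is a bare methylene end. The step drawn here, read from left to right, is a Diels-Alder reaction of a 2-pyrone with an alkene. Two bonds form, C4-C1 and C3-C9. Reading the product, C1-C9 drops to a single bond and C5-C8 rises to a double bond.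

Now, what might one foresee from these structures alone? The forecaster reasoned that both partners would be poor in electrons and that their frontier orbitals would interact weakly. It expected little activation from the amide group. The pyrone ring should give up some stabilization on the way to the transition state. The forecaster concluded that both points should raise the barrier. The forecaster mistook C9 for the more nucleophilic end, though the amide group makes it the electrophilic one, and argued that C3 should draw some donor character from its oxygen. It judged that C1 would be slower to close under the amide group it bears. The forecaster expected C3-C9 to form earlier along the path and C4-C1 to lag. The forecaster pictured a central transition state. It reasoned that the path should run in one stage with no intermediate.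

Turn to the path itself. The setting, unless another is named: electronic energy, B3LYP-D3(BJ)/def2-SVP, the gas phase, with a barrier measured from the complex of the two partners. By bond order is meant the Wiberg bond order in the IAO basis, by charge the IAO charge. The bonds to look at are C4-C1 and C3-C9. In the calculation, once 27% of the stretch of the path in which the bonds change lies behind, the electronic energy at B3LYP-D3(BJ)/def2-SVP in the gas phase has come to 17.0 kcal/mol above the complex of the two partners; C4-C1 measures 2.53 Å (bond order 0.13), C3-C9 measures 2.28 Å (0.20).

Where does the transition state lie? The transition state lies at 46% of the stretch of the path in which the bonds change. The blind forecast that the transition state would be central holds: the two forming bonds have made 40% of their change in bond order at the transition state, on average: by that measure (under 40% early, over 60% late) it is central; where it lies on the way, in per cent of the stretch, is another measure.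

And do C3-C9 and C4-C1 change together or one after the other? The blind forecast that C3-C9 would change before C4-C1 along the path has the numbers leaning its way: they put C3-C9 ahead, though not by enough on every measure for a firm call. On the shape of the path, the forecast that the path would run in one stage holds: along the path the bonds change in one stage.

How high is the barrier? The calculation gives a barrier of 23.6 kcal/mol above the complex of the two partners, in electronic energy at ωB97M-V/def2-TZVP//B3LYP-D3(BJ)/def2-SVP in the gas phase. The path's own barrier is a barrier of 21.4 kcal/mol above the complex of the two partners, in electronic energy at B3LYP-D3(BJ)/def2-SVP in the gas phase. The blind forecast of 24.0 kcal/mol for the barrier in electronic energy above the complex of the two partners at B3LYP-D3(BJ)/def2-SVP in the gas phase lies 2.6 kcal/mol over the calculated value.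

Now read C4-C1 and C3-C9 again on the computed path: once 97% of the stretch of the path in which the bonds change lies behind, the electronic energy at B3LYP-D3(BJ)/def2-SVP in the gas phase has come to 8.7 kcal/mol below the complex of the two partners; C4-C1 measures 1.76 Å (bond order 0.84), C3-C9 measures 1.56 Å (0.96). The point at 97% of that stretch is not the path's end: its energy stands 7.5 kcal/mol above the minimum at the product end of the path. The step has a reaction energy of -16.2 kcal/mol between the minima at the two ends of the path, in electronic energy at B3LYP-D3(BJ)/def2-SVP in the gas phase.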